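Three bonds are at stake in `C[C:3]1=[C:5](c2cccc(C#N)c2)[CH2:4]S[CH2:6]1>>C[c:3]1[c:5](-c2cccc(C#N)c2)[cH:4]s[cH:6]1.[H][H]`: H4-H6 forms, and H4-C4 and C6-H6 break. What comes off is `[H][H]`, and what stays behind is `Cc1cscc1-c1cccc(C#N)c1`. The ring of `CC1=C(c2cccc(C#N)c2)CSC1` has five atoms, one of them sulfur.

The second member is `C[C:3]1=[C:5](Cl)[CH2:4]S[CH2:6]1`, with chlorine on C5 where the first carries the 3-cyanophenyl group. What has to be known about that position? C5 belongs to none of the three bonds. It is bonded to C4, the carbon that gives up H4, and to C3, and C6, the carbon that gives up H6, lies beyond C3. The varied group therefore stands next to one reacting carbon and one atom away from the other.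

Two things are open. Does the swap on C5 touch the barrier at all? And does it touch the two carbon-hydrogen bonds alike?

Unless the sentence names something else, read every energy as electronic energy at ωB97M-V/def2-TZVP on geometries from B3LYP-D3(BJ)/def2-SVP in the gas phase and every barrier as measured from the reactant at its lowest located minimum. On the barrier, the calculation is plain: from the 3-cyanophenyl member to the chloro member the barrier in electronic energy above the reactant at its lowest located minimum at ωB97M-V/def2-TZVP//B3LYP-D3(BJ)/def2-SVP in the gas phase goes up by 2.5 kcal/mol, from 62.8 kcal/mol to 65.3 kcal/mol.

A barrier says nothing about the inside of the saddle point, and looking there takes a measure: the charges are IAO charges and the bond orders are of Wiberg's kind, in the IAO basis, at B3LYP-D3(BJ)/def2-SVP. Start with H4-C4, the bond beside the varied group, and ask how it stands against C6-H6. C6-H6 and H4-C4 are about equally far along at the transition state of the 3-cyanophenyl member. And in the other member? At the transition state of the chloro member, C6-H6 and H4-C4 are about equally far along. Where on the path do the two saddle points stand? The transition state is central in both members.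

What remains to check at the saddle point? There is the progress of the three bonds, the charges on the reacting atoms, and how evenly the bonds change. The two members are about the same in the mean share of their change in bond order that the three forming and breaking bonds have made, the charge on H4, the charge on C4, the charge on C6, the charge on H6 and the synchronicity, all at the transition state.

Where does the step end, once the two products have separated? Here the calculation finds that the reaction energy in electronic energy between the separate, relaxed molecules of the two sides at ωB97M-V/def2-TZVP//B3LYP-D3(BJ)/def2-SVP in the gas phase for the chloro member, 18.2 kcal/mol, is higher than that for the 3-cyanophenyl member, 16.4 kcal/mol.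

One question is left, on the method that built the geometries. How high do the two barriers come out with that method itself? The barrier in electronic energy above the reactant at its lowest located minimum at B3LYP-D3(BJ)/def2-SVP in the gas phase for the 3-cyanophenyl member, 59.3 kcal/mol, is lower than that for the chloro member, 62.1 kcal/mol.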